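`C[C:7]#[N+:6][CH2-:4].CC(C)[C:9]#[C:8]C`

Two bonds to make, C7-C8 and C4-C9, and none to break: `C[C:7]#[N+:6][CH2-:4].CC(C)[C:9]#[C:8]C>>CC(C)[C:9]1=[C:8](C)[C:7](C)=[N:6][CH2:4]1`. The step drawn here, read from left to right, is a 1,3-dipolar cycloaddition of a nitrile ylide to an alkyne. Left side, the ylide first. Its two reacting ends are C7 and C4, with N6 between them. C7 carries a methyl group and is triply bonded to N6, which holds the formal positive charge. N6 is singly bonded to C4, a methylene end with the formal negative charge. Next, the alkyne, an unsymmetrical one as drawn: C8 carries a methyl group, C9 an isopropyl group, and neither carbon bears a hydrogen. Of the two possible pairings, the one drawn bonds C4 to C9 and C7 to C8, leaving the two methyl-bearing carbons adjacent in the ring. Right side, the product: a neutral five-membered ring of one nitrogen and four carbons, with no formal charge left on N6 or C4. C8-C9 is a double bond there, where the alkyne had a triple bond. The ylide's carbon-nitrogen triple bond appears in the ring as a double bond. The geometries come from B3LYP-D3(BJ)/def2-SVP and stay the same at both levels; all energies are electronic energies in the gas phase; reaction energies are differences between the separate, relaxed molecules of the two sides. The reaction energy of this step is -90.8 kcal/mol at B3LYP-D3(BJ)/def2-SVP, -85.4 kcal/mol at B3LYP-D3(BJ)/def2-TZVP, a shift of +5.4 kcal/mol. For this class (296 counted steps), the shift has a median of +5.6 kcal/mol, eight of ten from +5.1 kcal/mol to +6.4 kcal/mol; this step, one of those counted, lies inside that span. For a further step in this class, the class's rule gives that step's reaction energy at B3LYP-D3(BJ)/def2-TZVP as the one at B3LYP-D3(BJ)/def2-SVP plus 5.6 kcal/mol; 0.8 kcal/mol is the margin, that span's farthest reach from its median; what the margin covers is the shift's spread among the counted steps, not the error of either level. Worked on this step, -90.8 kcal/mol plus 5.6 kcal/mol makes -85.2 kcal/mol; at B3LYP-D3(BJ)/def2-TZVP the calculation gives -85.4 kcal/mol, a gap of 0.2 kcal/mol, inside the margin. B3LYP-D3(BJ)/def2-TZVP puts this step's reaction energy too high: on the same geometries ωB97M-V/def2-TZVP gives -94.6 kcal/mol.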